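Look at the groups around the reacting atoms in `[NH:4]=[CH2:8].C/[C:1](N)=[CH:6]/[CH3:2]>>C[C:1](N)([CH2:8][NH2:4])[CH:6]=[CH2:2]`: C1 carries an amino group and a methyl group, its neighbour C6 carries one hydrogen, and C2 is the methyl carbon on C6, with H2 as one of its three hydrogens.

A class means here the same pattern of bonds that form, break or change their order, between the same elements; its members are steps of two public data sets, computed anew.

What are the two molecules in front of you? The left-hand one is methanimine: C8 is a methylene carbon, doubly bonded to N4, and N4 bears one hydrogen. The right-hand one is an enamine, with its double bond between C1 and C6. Both are neutral as drawn, and neither contains a ring.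

Which bonds must form? There are two. C1-C8 is a new carbon-carbon bond, joining the enamine carbon that holds the amino group to the methylene carbon of the imine. H2-N4 is the new bond to nitrogen.

And which bond breaks? One only: C2-H2 is lost, and the hydrogen that N4 receives comes from the methyl group on C6.

What happens to the double bonds? C1-C6 drops to a single bond, C8-N4 drops to a single bond, and C2-C6 rises to a double bond.

What do the reacting atoms form at the saddle point? They form a ring of six atoms: C1, C6, C2, H2, N4 and C8.

And what is new in the product? C1 now bears four groups: its methyl group, its amino group, an aminomethyl group built from C8 and N4, and a vinyl group built from C6 and C2.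

Both barriers are electronic energies in the gas phase, counted from the separated molecules, on geometries from B3LYP-D3(BJ)/def2-SVP. From M06-2X/def2-TZVP to ωB97M-V/def2-TZVP this step's barrier goes from 33.0 kcal/mol to 35.2 kcal/mol: by +2.2 kcal/mol. Of its class 52 steps are computed alike: for them that move has a median of +1.4 kcal/mol, and eight of ten lie between +0.3 kcal/mol and +2.1 kcal/mol: this step lies over the upper end of that span. The barrier at M06-2X/def2-TZVP with the class's median added came within 1.1 kcal/mol of the barrier at ωB97M-V/def2-TZVP in eight of ten or more of these steps: allow for as much on a next step of the class. On this step itself 33.0 kcal/mol with the median added gives 34.4 kcal/mol, 0.8 kcal/mol from the 35.2 kcal/mol at ωB97M-V/def2-TZVP: within that allowance; that allowance is the span's longer side: a step can lie beyond the nearer end of the span and within the allowance; without the median added the miss is 2.2 kcal/mol; this step is one of the 52 steps counted.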